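`F[CH2:6][C:8][Cl:3]`

I make molecules for a living, so I start from the drawing. C6 carries a fluorine and two hydrogens, one of them named H6. Its neighbour C8 carries the chlorine Cl3 and nothing else, so C8 has only two bonds as drawn, one to C6 and one to Cl3. The reaction as drawn is `F[CH2:6][C:8][Cl:3]>>F/[CH:6]=[CH:8]/[Cl:3]`. The step drawn here, read from left to right, is a 1,2-shift of hydrogen in a singlet carbene. Reading the two sides against each other, H6 leaves C6 and ends up on C8: the H6-C8 bond forms and the H6-C6 bond breaks. C6-C8 rises to a double bond. The fluorine stays on C6 and the chlorine stays on C8.

So one hydrogen has to travel between two neighbouring carbons. How high is the climb? When someone quotes me a barrier, I ask what stands behind the figure. From which point is it counted? What becomes of it when the same structures go to other levels of theory? And where does the step end?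

The terms come first: energies are given in electronic energy at ωB97M-V/def2-TZVP//B3LYP-D3(BJ)/def2-SVP in the gas phase, unless something else is named, and a barrier is counted from the reactant at its lowest located minimum. On those terms, the hydrogen faces a barrier in electronic energy above the reactant at its lowest located minimum at ωB97M-V/def2-TZVP//B3LYP-D3(BJ)/def2-SVP in the gas phase that comes to 12.6 kcal/mol.

The path has a starting point of its own at its reactant end. From there, the same saddle point carries a barrier in electronic energy above the minimum at the reactant end of the path at ωB97M-V/def2-TZVP//B3LYP-D3(BJ)/def2-SVP in the gas phase that comes to 10.8 kcal/mol.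

Next I keep the structures fixed and change only the method used to price them. Keeping the structures of the saddle point and of the minima on both sides as B3LYP-D3(BJ)/def2-SVP gave them, the barrier in electronic energy above the reactant at its lowest located minimum in the gas phase is 13.1 kcal/mol at B3LYP-D3(BJ)/def2-SVP, 15.2 kcal/mol at B3LYP-D3(BJ)/6-31G(d), 12.2 kcal/mol at M06-2X/6-311+G(d,p) and 12.6 kcal/mol at ωB97M-V/def2-TZVP. Set against the level that supplied the geometries, the first comparison runs like this: in electronic energy in the gas phase, the change from B3LYP-D3(BJ)/def2-SVP to B3LYP-D3(BJ)/6-31G(d)//B3LYP-D3(BJ)/def2-SVP raises the barrier, counted from the reactant at its lowest located minimum, by 2.1 kcal/mol. The second runs on the same terms: in electronic energy in the gas phase, the change from B3LYP-D3(BJ)/def2-SVP to M06-2X/6-311+G(d,p)//B3LYP-D3(BJ)/def2-SVP moves the barrier, counted from the reactant at its lowest located minimum, by 0.9 kcal/mol, which counts as about the same.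

That leaves the end of the step, with the hydrogen on C8 and the double bond in place. The step shows a reaction energy in electronic energy between the minima at the two ends of the path at B3LYP-D3(BJ)/def2-SVP in the gas phase that comes to -61.2 kcal/mol. The calculation gives a reaction energy in electronic energy between the minima at the two ends of the path at ωB97M-V/def2-TZVP//B3LYP-D3(BJ)/def2-SVP in the gas phase that comes to -56.7 kcal/mol.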